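`C/[N+:3]([CH2-:6])=[CH:8]\C#N.C/[CH:2]=[CH:7]/C=O>>C[N:3]1[CH2:6][C@@H:2](C)[C@H:7](C=O)[C@H:8]1C#N`

`C/[N+:3]([CH2-:6])=[CH:8]\C#N.C/[CH:2]=[CH:7]/C#N>>C[N:3]1[CH2:6][C@H:2](C)[C@@H:7](C#N)[C@@H:8]1C#N`

The pair shown is made of two reactions of a single class: from left to right as drawn, a 1,3-dipolar cycloaddition of an azomethine ylide to an alkene each time.

One swap separates the two reactions: the formyl group on C7 of the formyl member is a cyano group on C7 of the cyano member. The rest of the left-hand side is common, two molecules in each case. The ylide has N3 as its middle atom, carrying a methyl group, with the negatively charged methylene end C6 on one side. On the other side is C8, bearing its own cyano group and joined to the positively charged N3 by a double bond. The alkene has the double bond C7-C2, with a methyl group on C2 and the varied group on C7. The right-hand side is one molecule in each case, a five-membered ring of N3, C6, C2, C7 and C8. Two bonds are new there: C8-C7 and C6-C2 form. C7-C2 drops to a single bond, the carbon-nitrogen double bond of the ylide is a single bond on the right, and the formal charges on C6 and N3 are gone. The varied group sits directly on C7, an atom whose bonds change, on both sides of each reaction.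

Two reaction energies within 1.0 kcal/mol of each other are too close to call; otherwise the more negative one is named as the lower; the four numbers rest on the structures optimised in the gas phase; the level B3LYP-D3(BJ)/def2-SVP and electronic energy are common to the four reaction energies; a reaction energy is, for both members, the difference between the separate, relaxed molecules of the two sides, left-hand side subtracted from right-hand side.

For the reaction energy in the gas phase the calculation returns -52.6 kcal/mol for the formyl member and -51.0 kcal/mol for the cyano member; the formyl member's reaction energy is the lower of the two, by 1.6 kcal/mol.

The formyl member has a reaction energy of -49.6 kcal/mol in a conductor-like polarizable continuum model of toluene, the cyano member one of -48.3 kcal/mol: the formyl member is lower in reaction energy by 1.3 kcal/mol.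

Run the cyano member's reaction forwards and the formyl member's backwards, on paper: the energy of that exchange is the cyano member's reaction energy less the formyl member's.

Between the gas phase and the conductor-like model of toluene the shifts in reaction energy are +3.0 kcal/mol for the formyl member, +2.7 kcal/mol for the cyano member; that takes the difference from +1.6 kcal/mol to +1.3 kcal/mol: a change of 0.3 kcal/mol.

Within the class (381 counted pairs from 354 reactions), this change of medium shifts a reaction energy by 2.3 kcal/mol and the difference within a pair by 0.3 kcal/mol, median sizes; in eight pairs out of ten the difference changes by at most 0.5 kcal/mol; 298 pairs can be ranked in the gas phase, and in the conductor-like model of toluene the ranking is unchanged in 288, reversed in none and lost, as too close, in 10; this pair is part of that count.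

For one more pair from the class, take the difference in the conductor-like model of toluene to be its value in the gas phase: within 0.5 kcal/mol of that value eight times out of ten; of the 298 ranked pairs the ranking survives in 288; one reaction energy alone shifts by 2.3 kcal/mol in the median, at least double the 0.3 kcal/mol of a difference; whether the continuum model is right in itself, these counts do not say.

For this pair the rule is off by 0.3 kcal/mol, a miss within the 0.5 kcal/mol that covers eight pairs in ten; in the gas phase as in the conductor-like model of toluene, the lower reaction energy belongs to the formyl member.

How often such an estimate holds was counted on some computed cases of the class; for further cases it may hold less often.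

With the geometries unchanged, a better level, ωB97M-V/def2-TZVP, gives gas-phase reaction energies of -60.9 kcal/mol for the formyl member and -60.0 kcal/mol for the cyano member.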